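The bonds to be made and broken can be read from the reaction `COC(=O)O[C:1]1=[CH:3][CH:7]=[CH:5][C@:8]1(C)[C:2](=O)OC>>COC(=O)O[C@@:1]1([C:2](=O)OC)[CH:3]=[CH:7][CH:5]=[C:8]1C`: C2-C1 forms and C2-C8 breaks. The step drawn here, read from left to right, is a [1,5]-sigmatropic shift of an acyl group around a cyclopentadiene ring.

The reactant is a cyclopentadiene whose five-membered carbon ring is made up of C1, C3, C7, C5 and C8. Its two ring double bonds are C1-C3 and C7-C5, and C8 is its one saturated ring atom. C8 carries a methyl group and a methyl ester group, and the carbonyl carbon of that ester is C2. C1, the ring neighbour of C8, is a doubly bonded ring carbon and carries a methoxycarbonyloxy group, attached through oxygen. C3, C7 and C5 each carry one hydrogen.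

So each of the two ring carbons between which C2 travels bears a group of its own beyond the ester: the methyl group on C8 and the methoxycarbonyloxy group on C1. These two groups stay where they are drawn on both sides of the reaction. The ester carbon C2 keeps its carbonyl oxygen and its methoxy group, and the step changes only its partner in the ring.

In the product the ester group stands on C1, which has become the saturated ring atom and now shares that atom with the methoxycarbonyloxy group. C8 has given up the ester carbon and is a doubly bonded ring carbon carrying the methyl group. One bond forms and one breaks, and the ring double bonds shift with them. C8-C5 rises to a double bond, and C3-C7 rises to a double bond. C1-C3 drops to a single bond, and C7-C5 drops to a single bond. The product is again a cyclopentadiene, with its double bonds at C3-C7 and C8-C5. The stereocentre of the reactant is C8, and the stereocentre of the product is C1.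

Energies are electronic, at B3LYP-D3(BJ)/def2-SVP in the gas phase, counted from the minimum at the reactant end of the path; how far a bond has come means the share made of its change in Wiberg bond order between the path's two ends. The barrier comes to 29.6 kcal/mol, the reaction energy to +0.5 kcal/mol. At the saddle point C2-C1 measures 1.94 Å (bond order 0.39) and C2-C8 measures 1.96 Å (bond order 0.39). On the mean the two forming and breaking bonds have come 50% of their way at the saddle point; the 97 steps of its class computed alike show a median of 50%, eight of ten between 48% and 52%: this step lies inside that span. Up to a reaction energy of -1.7 kcal/mol, their median, these steps make up the half with the lower reaction energies, with saddle points at a median of 49%; the other half at 50%: within a point of each other: in this class the two halves do not part; this step is of the half with the higher reaction energies. Three classes computed alike, in the order of their median reaction energies, each with that median and with the median of how far the bonds have come at its saddle points: 123 steps of the kind a 1,3-dipolar cycloaddition of an azomethine imine to an alkene: -37.4 kcal/mol, 31%; 118 steps of the kind a six-electron ring closure of a dienylketene to a cyclohexa-2,4-dienone: -28.6 kcal/mol, 27%; this step's own class, 97 steps: -1.7 kcal/mol, 50%. On a next step of this step's class allow for 2 points to either side of the class's median: eight of ten or more of its steps lie within that.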